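`C[C@H:5]1[CH:8]=[C:2](c2ccc(Br)cc2)[CH2:4][C:7](=O)[O:1]1`

Which groups sit on the reacting atoms? C5 carries a methyl group and is bonded to the ring oxygen O1. C2 carries a bromophenyl group and is joined to C8 by a double bond. C4 is a methylene group between C2 and the carbonyl carbon C7. The ring of the reactant has six members.

What happens to this ring? The step as drawn is `C[C@H:5]1[CH:8]=[C:2](c2ccc(Br)cc2)[CH2:4][C:7](=O)[O:1]1>>C/[CH:5]=[CH:8]\[C:2](c1ccc(Br)cc1)=[CH2:4].O=[C:7]=[O:1]`.

The step drawn here, read from left to right, is a retro-hetero-Diels-Alder loss of carbon dioxide from a 3,6-dihydro-2-pyranone to a diene.

Which bonds change? C4-C7 and C5-O1 break. C2-C8 drops to a single bond, while C4-C2, C8-C5 and O1-C7 each rise to a double bond.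

What should the climb cost? The forecaster reasoned that the methyl group should help at C5 as positive character builds there. It expected the aryl group to help at the other end through conjugation with the growing double bond between C2 and C4. The forecaster judged that breaking a carbon-carbon and a carbon-oxygen single bond in one step would be costly even with this help.

And the balance of the two sides? The forecaster argued that the loss of two strong single bonds would be set against a very strong second carbon-oxygen pi bond in carbon dioxide. It expected two new carbon-carbon pi bonds to add to this, in a diene conjugated with the aryl ring. The forecaster concluded that the balance should be moderately downhill.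

How high is the saddle point? Barriers are counted from the reactant at its lowest located minimum; unless something else is named they are given in electronic energy, in the gas phase, at ωB97M-V/def2-TZVP//B3LYP-D3(BJ)/def2-SVP. The calculation arrives at a barrier of 48.8 kcal/mol in electronic energy above the reactant at its lowest located minimum at ωB97M-V/def2-TZVP//B3LYP-D3(BJ)/def2-SVP in the gas phase. Concerning the climb, the blind forecast of 38.0 kcal/mol for the barrier in electronic energy above the reactant at its lowest located minimum at ωB97M-V/def2-TZVP//B3LYP-D3(BJ)/def2-SVP in the gas phase was 10.8 kcal/mol too low.

How do the two sides compare? The separated products and the reactant differ by a reaction energy in electronic energy between the separate, relaxed molecules of the two sides at ωB97M-V/def2-TZVP//B3LYP-D3(BJ)/def2-SVP in the gas phase that comes to 6.0 kcal/mol. The blind forecast of -8.0 kcal/mol for the reaction energy in electronic energy between the separate, relaxed molecules of the two sides at ωB97M-V/def2-TZVP//B3LYP-D3(BJ)/def2-SVP in the gas phase was 14.0 kcal/mol too low.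

What do other levels give for the same saddle point? The barrier in electronic energy above the reactant at its lowest located minimum in the gas phase, always with the saddle point and the minima on both sides as optimised at B3LYP-D3(BJ)/def2-SVP, comes to 42.3 kcal/mol at B3LYP-D3(BJ)/def2-SVP, 39.1 kcal/mol at B3LYP-D3(BJ)/def2-TZVP, 47.7 kcal/mol at PBE0-D3(BJ)/def2-SVP and 48.8 kcal/mol at ωB97M-V/def2-TZVP. Two of these comparisons can be taken singly. In electronic energy in the gas phase, the change from B3LYP-D3(BJ)/def2-SVP to B3LYP-D3(BJ)/def2-TZVP//B3LYP-D3(BJ)/def2-SVP lowers the barrier, counted from the reactant at its lowest located minimum, by 3.2 kcal/mol. Beside that, in electronic energy in the gas phase, the change from B3LYP-D3(BJ)/def2-SVP to PBE0-D3(BJ)/def2-SVP//B3LYP-D3(BJ)/def2-SVP raises the barrier, counted from the reactant at its lowest located minimum, by 5.4 kcal/mol.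

What does a surrounding medium do? Two continuum models of one solvent come first. Going from the gas phase to a conductor-like polarizable continuum model of acetonitrile at B3LYP-D3(BJ)/def2-SVP, in electronic energy, lowers the barrier, counted from the reactant at its lowest located minimum, by 3.3 kcal/mol, and going from the gas phase to the SMD (solvation model based on density) continuum model of acetonitrile at B3LYP-D3(BJ)/def2-SVP, in electronic energy, lowers the barrier, counted from the reactant at its lowest located minimum, by 2.5 kcal/mol. A second solvent completes the comparison. Going from the gas phase to a conductor-like polarizable continuum model of toluene at B3LYP-D3(BJ)/def2-SVP, in electronic energy, lowers the barrier, counted from the reactant at its lowest located minimum, by 1.7 kcal/mol, and going from the gas phase to the SMD (solvation model based on density) continuum model of toluene at B3LYP-D3(BJ)/def2-SVP, in electronic energy, lowers the barrier, counted from the reactant at its lowest located minimum, by 1.1 kcal/mol.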